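`C[Si](C)(C)[C-:7]([C:4](C)=[CH2:1])[N+:5](C)=[CH2:9]>>C[Si](C)(C)[C:7]1=[C:4](C)[CH2:1][CH2:9][N:5]1C`

`CCC[C-:7]([C:4](C)=[CH2:1])[N+:5](C)=[CH2:9]>>CCC[C:7]1=[C:4](C)[CH2:1][CH2:9][N:5]1C`

The pair shown is made of two reactions of a single class: each time, from left to right as drawn, a 1,5-electrocyclisation of a C-vinyl azomethine ylide.

One group is swapped between these two drawings: the trimethylsilyl member carries a trimethylsilyl group on C7, and the propyl member carries a propyl group there. On the left-hand side of each reaction stands an open chain. C7 bears the negative charge and is bonded to C4 and to N5. C4 carries a methyl group and a double bond to the methylene carbon C1. N5 carries the positive charge, a methyl group and a double bond to the methylene carbon C9. On the right-hand side of each reaction stands a neutral five-membered ring with one nitrogen in it. Reading across, the new bond is C9-C1, and it closes the ring. C7-C4 rises to a double bond. N5-C9 drops to a single bond, and C4-C1 drops to a single bond. The two formal charges are gone. The changed group is bonded directly to C7, an atom whose bonds change, on both sides: on the left it sits on the charged carbon, and on the right on a ring carbon of the new double bond.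

Only the kind of energy changes; level and medium stay B3LYP-D3(BJ)/def2-SVP and the gas phase; the same structures, optimised at B3LYP-D3(BJ)/def2-SVP, are used for both kinds of energy, and the harmonic frequencies come from that level; reaction energies are ranked with their signs, the more negative being the lower, and not ranked at 1.0 kcal/mol or less apart; for both members the reaction energy is taken between the reactant and the product, each at its lowest located minimum, right-hand side less left-hand side; in the zero-point-corrected energy each molecule's electronic energy is raised by the zero-point energy of its harmonic vibrations.

The trimethylsilyl member has a reaction energy of -41.3 kcal/mol in electronic energy, the propyl member one of -45.6 kcal/mol; the difference comes to 4.3 kcal/mol, and the lower value belongs to the propyl member.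

For the reaction energy in the zero-point-corrected energy the calculation returns -39.3 kcal/mol for the trimethylsilyl member and -43.7 kcal/mol for the propyl member, so that the propyl member lies 4.4 kcal/mol lower.

The difference, the propyl member's reaction energy less the trimethylsilyl member's, is what a formal exchange would cost or give: the propyl member's reaction forwards together with the trimethylsilyl member's backwards.

The shifts from electronic energy to the zero-point-corrected energy are +2.0 kcal/mol (the trimethylsilyl member) and +1.9 kcal/mol (the propyl member); the difference reads -4.3 kcal/mol in electronic energy and -4.4 kcal/mol in the zero-point-corrected energy and so changes by 0.1 kcal/mol.

From 112 reactions of this class 154 pairs were formed and counted: a pair's difference changes by a median of 0.2 kcal/mol, against 2.1 kcal/mol for a reaction energy alone, both as sizes; in eight pairs out of ten the change is 0.5 kcal/mol or less; a lower member can be named in electronic energy in 132 pairs: in the zero-point-corrected energy the same member is lower in 128, the other in none, and the call is too close in 4; the pairs counted for the class include this pair.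

Looking ahead to the next pair of this class, the difference in electronic energy serves as the estimate in the zero-point-corrected energy, to within 0.5 kcal/mol eight times out of ten; the ranking is kept in 128 of 132 ranked pairs; single reaction energies are shifted at least twice as much, 2.1 kcal/mol against 0.2 kcal/mol in the median; what is measured is the change of the kind of energy, not the error of the harmonic treatment.

In this pair the difference changes by 0.1 kcal/mol, within the rule's 0.5 kcal/mol; the propyl member stays the lower member, in electronic energy and in the zero-point-corrected energy.

How often such an estimate holds was counted on some computed cases of the class; for further cases it may hold less often.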